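Bonds to make and break, labels on the atoms, read straight off the drawing: `COc1ccccc1[C:3]1=[CH:8][CH:2]=[CH:1][CH2:4][S:9]1>>COc1ccccc1[C:3](/[CH:8]=[CH:2]\[CH:1]=[CH2:4])=[S:9]`. As drawn, from left to right, this step is a six-electron ring opening of a 2H-thiopyran, in which the bond from sulfur to the saturated ring carbon breaks, to an open-chain thiocarbonyl compound with a cis middle double bond.

S9-C4 breaks, and that is the one connection lost. No pair of atoms unbonded on the left ends up bonded on the right; what is new on the product side is double bonds between atoms already joined. S9-C3 rises to a double bond. C4-C1 rises to a double bond. C2-C8 rises to a double bond. C1-C2 drops to a single bond. C8-C3 drops to a single bond.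

The left molecule is a six-membered ring holding one sulfur and five carbons, with one aryl substituent. Its ring order runs S9, C3, C8, C2, C1, C4. The right molecule is an open chain: S9 is a terminal sulfur on C3, and the carbons run on through C8 and C2 and C1 to a methylene end at C4. C3 carries a phenyl ring with a methoxy group on the ring carbon next to the point of attachment. C4 carries two hydrogens, and C8, C2 and C1 carry one hydrogen each. S9 has two carbon neighbours on the left and C3 alone on the right.

Reaction energies are differences between the reactant and the product, each at its lowest located minimum; both levels are run on one set of geometries, from B3LYP-D3(BJ)/def2-SVP; all energies are electronic energies in the gas phase. From B3LYP-D3(BJ)/def2-SVP to ωB97M-V/def2-TZVP this step's reaction energy goes from 14.4 kcal/mol to 18.7 kcal/mol: the reaction energy shifts by +4.3 kcal/mol. In this class, with 290 steps counted, shifts run from +3.8 kcal/mol to +7.0 kcal/mol in eight cases of ten, with a median of +5.6 kcal/mol; this step is among those counted and lies inside that span. On a further step of the class, its reaction energy at B3LYP-D3(BJ)/def2-SVP plus 5.6 kcal/mol stands for the one at ωB97M-V/def2-TZVP, with a margin of 1.8 kcal/mol, as far as that span reaches from the median; that margin is on the change of level alone. Applied to this step, the rule turns 14.4 kcal/mol into 20.0 kcal/mol (plus 5.6 kcal/mol); the calculation at ωB97M-V/def2-TZVP has 18.7 kcal/mol; 1.3 kcal/mol apart, inside the margin.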